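`[F:9][C:8][F:3].CC(C)O[C:5]#[C:1]c1ccccc1`

I start with what is drawn. C5 carries an isopropoxy group through its oxygen. C1 carries a phenyl ring. C5 and C1 are joined by a triple bond. C8 holds two fluorine atoms, F9 and F3, and no other substituent. I write the step down: `[F:9][C:8][F:3].CC(C)O[C:5]#[C:1]c1ccccc1>>CC(C)O[C:5]1=[C:1](c2ccccc2)[C@:8]1([F:9])[F:3]`. The step drawn here, read from left to right, is an addition of a singlet carbene to an alkyne (a cyclopropene forms).

I read the drawing again. C8 ends up bonded to both C5 and C1. The drawn product has a three-membered ring. Two bonds form: C8-C5 and C8-C1. C5 and C1 stay joined, now drawn with a double bond. Both fluorine atoms stay on C8. The isopropoxy group and the phenyl ring stay where they were.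

What would someone expect from these structures alone? The forecaster reasoned that the two fluorine atoms would tame C8 and leave it an electrophile through its empty orbital. The forecaster reasoned that the oxygen on C5 would push electron density onto C1. From that one would expect the empty orbital of C8 to go for C1, so C8-C1 should develop ahead of C8-C5. The forecaster pictured positive character gathering at C5 as that bond grew, with C8-C5 closing next. It expected a single transition state and no discrete intermediate, so the path should have one stage. The forecaster thought that the oxygen would activate C1 and that the barrier should lie under that of the same carbene with an unactivated alkyne. An exothermic addition of this kind should have an early transition state.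

I leave the expectations there and turn to the path. Energies are given in electronic energy at B3LYP-D3(BJ)/def2-SVP in the gas phase, unless something else is named, and a barrier is counted from the complex of the two partners. By bond order is meant the Wiberg bond order in the IAO basis, by charge the IAO charge.

I put my eye on C8, C5 and C1. At 1% of the stretch of the path in which the bonds change the electronic energy at B3LYP-D3(BJ)/def2-SVP in the gas phase is 1.4 kcal/mol above the complex of the two partners, with C8-C5 at 2.66 Å (bond order 0.06), C8-C1 at 2.75 Å (0.08).

Where does the transition state lie? The transition state comes at 35% of the stretch of the path in which the bonds change. The blind forecast that the transition state would be early holds: judged by how far the bond changes have come at the transition state, 25% on average (under 40% early, over 60% late), the transition state is early; the per cent of the stretch says where it lies on the way, which is another measure.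

How high is the climb? The calculation gives a barrier of 8.3 kcal/mol in electronic energy above the complex of the two partners at ωB97M-V/def2-TZVP//B3LYP-D3(BJ)/def2-SVP in the gas phase. Beside it stands a barrier of 4.5 kcal/mol in electronic energy above the complex of the two partners at B3LYP-D3(BJ)/def2-SVP in the gas phase. The blind forecast of 9.0 kcal/mol for the barrier in electronic energy above the complex of the two partners at B3LYP-D3(BJ)/def2-SVP in the gas phase lies 4.5 kcal/mol over the calculated value.

On to the two new bonds. The blind forecast that C8-C1 would change before C8-C5 along the path has the numbers leaning against it: they show the bonds nearly level at the start and put C8-C5 ahead later on, though not by enough on every measure for a firm call.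

The shape of the profile comes next. The forecast that the path would run in one stage holds: the path runs in one stage.

I return to C8 and its two partners. At 76% of the stretch of the path in which the bonds change the electronic energy at B3LYP-D3(BJ)/def2-SVP in the gas phase is 14.4 kcal/mol below the complex of the two partners, with C8-C5 at 1.44 Å (bond order 1.01), C8-C1 at 1.96 Å (0.60). At 76% of that stretch the path is not yet at its end: the energy there lies 45.2 kcal/mol above the minimum at the product end of the path. The whole path has a -59.6 kcal/mol reaction energy in electronic energy between the minima at the two ends of the path at B3LYP-D3(BJ)/def2-SVP in the gas phase.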